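Which bonds change in this step, and what does the calculation give for its barrier? In `CCC(=O)[C:7]1=[CH:5][CH:10]=[C:1](C)[CH2:2][S:6](=O)(=O)[CH2:9]1>>CCC(=O)[C:7](/[CH:5]=[CH:10]\[C:1](C)=[CH2:2])=[CH2:9].O=[S:6]=O`, S6 bears two oxygens and stands between the methylene carbons C2 and C9; C2 is bonded to C1, which carries a methyl group, and C9 is bonded to C7, which carries a propanoyl group. The carbonyl carbon of that group is bonded directly to C7, and an ethyl group completes it. As drawn, from left to right, this step is a cheletropic loss of sulfur dioxide from a 2,7-dihydrothiepine 1,1-dioxide to a hexa-1,3,5-triene whose middle double bond is cis along the chain. The reactant `CCC(=O)[C:7]1=[CH:5][CH:10]=[C:1](C)[CH2:2][S:6](=O)(=O)[CH2:9]1` is a seven-membered ring of six carbons and S6, with the double bonds C1-C10 and C5-C7 joined through the single bond C5-C10. C5 and C10 each bear one hydrogen, and C1 and C7 bear none. Two bonds break: C2-S6 and C9-S6, in the same step, and S6 leaves with its two oxygens as `O=S=O`. C2-C1 rises to a double bond, C7-C9 rises to a double bond, and C10-C5 rises to a double bond. C1-C10 drops to a single bond, and C5-C7 drops to a single bond. C2 and C9 are the two methylene ends of the open chain `C=C(C)/C=C\C(=C)C(=O)CC`. The barriers told here are electronic energies, all at B3LYP-D3(BJ)/def2-SVP; every barrier is taken from the reactant at its lowest located minimum; the structures are the gas-phase ones throughout, and a solvent model is laid on them in single-point calculations. This step's barrier stands at 23.3 kcal/mol in the gas phase and at 23.5 kcal/mol in a conductor-like polarizable continuum model of toluene, and the shift is +0.2 kcal/mol. In the class as counted, 137 steps, a median shift of +0.6 kcal/mol is found, and a span of +0.1 kcal/mol to +0.8 kcal/mol for eight of ten; this step, itself counted, lies within that span. Where a further step of this class comes in, the barrier in the conductor-like model of toluene is estimated as the one in the gas phase plus 0.6 kcal/mol; the margin on that is 0.5 kcal/mol (so far does the span reach from its median); no error of a continuum model is in that margin, only the spread of the shift; more than half of the median shift is margin here (0.5 kcal/mol of 0.6 kcal/mol): the direction carries to a further step, the size much less so. With this step's own numbers the rule reads 23.3 kcal/mol plus 0.6 kcal/mol, or 23.9 kcal/mol; the calculation in the conductor-like model of toluene gives 23.5 kcal/mol, so that 0.4 kcal/mol lies between the two, inside the margin; with nothing added the gap would be 0.2 kcal/mol: on this step the rule does worse than leaving the barrier as it is. B3LYP-D3(BJ)/def2-SVP puts this step's gas-phase barrier too low: on the same geometries ωB97M-V/def2-TZVP gives 38.6 kcal/mol.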